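Look first at what sits on the atoms that have to react. The azide `COC(=O)[N:2]=[N+:5]=[N-:9]` is a chain of three nitrogens: N2 carries the ester group, N5 stands in the middle, and N9 is the bare terminal nitrogen. The alkene `C1CC([CH:3]=[CH2:4])C1` has two very different ends: C3 carries a hydrogen and a cyclobutyl group, a four-membered carbon ring, while C4 is a plain methylene end.

Each end of the azide has to bond to one end of the alkene, and there are two ways of pairing them. On the path named substituted carbon at terminal nitrogen, `COC(=O)[N:2]=[N+:5]=[N-:9].C1CC([CH:3]=[CH2:4])C1>>COC(=O)[N:2]1[N:5]=[N:9][C@H:3](C2CCC2)[CH2:4]1`, the new bonds are N9-C3 and N2-C4. This gives `COC(=O)[N:2]1[CH2:4][C@@H:3](C2CCC2)[N:9]=[N:5]1`, where the carbon with the cyclobutyl group is bonded to N9 and the methylene carbon is bonded to the ester nitrogen. On the path named substituted carbon at substituted nitrogen, `COC(=O)[N:2]=[N+:5]=[N-:9].C1CC([CH:3]=[CH2:4])C1>>COC(=O)[N:2]1[N:5]=[N:9][CH2:4][C@H:3]1C1CCC1`, the new bonds are N2-C3 and N9-C4. This gives `COC(=O)[N:2]1[N:5]=[N:9][CH2:4][C@H:3]1C1CCC1`, where the ester group and the cyclobutyl group stand on neighbouring ring atoms. Either way two bonds form and a five-membered ring closes, and C3-C4 and N2-N5 each drop to a single bond. The atoms are the same on both paths, and only the partners differ.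

From the groups alone one would expect the ester group to pull electron density out of the azide, and the cyclobutyl group should push a little into the alkene. The forecaster reasoned that the filled orbital of the alkene and the empty orbital of the azide would then decide the pairing. The forecaster expected the filled orbital to be largest on C4 and the empty orbital to be largest on N9. Matching those two lobes would put N9 onto C4 and force N2 onto C3. The rival pairing should leave the large lobes on mismatched partners. The forecaster judged that the ester and cyclobutyl groups on neighbouring ring atoms would not overturn this. The forecaster expected that the substituted carbon at substituted nitrogen path would have the lower barrier. It reasoned that the alkyl group would be too weak a donor for a strong preference.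

The setting, unless another is named: electronic energy, ωB97M-V/def2-TZVP//B3LYP-D3(BJ)/def2-SVP, the gas phase, with a barrier measured from the separated molecules. On the order of the two paths, the blind forecast that the substituted carbon at substituted nitrogen path would have the lower barrier holds: the barrier in electronic energy above the separated molecules at ωB97M-V/def2-TZVP//B3LYP-D3(BJ)/def2-SVP in the gas phase on the substituted carbon at terminal nitrogen path, 20.5 kcal/mol, is higher than that on the substituted carbon at substituted nitrogen path, 19.1 kcal/mol. The blind forecast of 1.5 kcal/mol for the gap by which the substituted carbon at substituted nitrogen path would lie below the other, both barriers taken in electronic energy above the separated molecules at ωB97M-V/def2-TZVP//B3LYP-D3(BJ)/def2-SVP in the gas phase, came out 0.1 kcal/mol too large, which counts as a hit.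

Put as one number, the barrier in electronic energy above the separated molecules at ωB97M-V/def2-TZVP//B3LYP-D3(BJ)/def2-SVP in the gas phase of the substituted carbon at terminal nitrogen path lies 1.4 kcal/mol above that of the substituted carbon at substituted nitrogen path. The substituted carbon at substituted nitrogen path is favoured over the substituted carbon at terminal nitrogen path, of the paths computed.

The products come next. The reaction energy in electronic energy between the separate, relaxed molecules of the two sides at ωB97M-V/def2-TZVP//B3LYP-D3(BJ)/def2-SVP in the gas phase on the substituted carbon at substituted nitrogen path, -32.8 kcal/mol, and that on the substituted carbon at terminal nitrogen path, -33.0 kcal/mol, are about the same.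

Now to the two transition states, where N2, N5, N9, C3 and C4 form a ring of five atoms on each path. Where does each one stand along its path? The transition state is early in both paths. One note before the bonds and atoms: the charges are IAO charges and the bond orders are of Wiberg's kind, in the IAO basis, at B3LYP-D3(BJ)/def2-SVP. The two paths are about the same in the mean share of their change in bond order that the two forming bonds have made, the charge on N2 and the charge on N9, all at the transition state.

What does differ between the two structures is the synchronicity. The synchronicity at the transition state of the substituted carbon at substituted nitrogen path, 0.85, is smaller than that at the transition state of the substituted carbon at terminal nitrogen path, 0.95.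

The two alkene carbons are the next place to look. The substituted carbon at substituted nitrogen path has C3 with a charge of -0.05 e at the transition state of the substituted carbon at substituted nitrogen path and C4 with a charge of -0.29 e. The substituted carbon at terminal nitrogen path has C3 with a charge of -0.13 e at the transition state of the substituted carbon at terminal nitrogen path and C4 with a charge of -0.22 e.

The gap also deserves a check against the method: the barrier in electronic energy above the separated molecules at B3LYP-D3(BJ)/def2-SVP in the gas phase on the substituted carbon at substituted nitrogen path, 11.6 kcal/mol, is lower than that on the substituted carbon at terminal nitrogen path, 13.2 kcal/mol.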